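What has to happen in `CN(C)C(=O)[C@H]1C[C@@H:1]2[CH:3]=[CH:2][C@H:4]1[N:6]=[N:8]2>>CN(C)C(=O)[C@H]1C[CH:1]=[CH:3][CH:2]=[CH:4]1.[N:8]#[N:6]` is that C1-N8 and N6-C4 break, and no new bond joins atoms that stood apart. The starting molecule is built on a six-membered carbon ring. Going round it, C1 is bonded to C3, C3 shares a double bond with C2, and C2 is bonded to C4. C4 is bonded to a ring carbon that carries the dimethylamide group through the amide carbonyl carbon, and that ring carbon is bonded to a methylene carbon, which is bonded to C1. C1 and C4 each carry one hydrogen, and they are also linked to each other through N8 and N6, two nitrogens that share a double bond. As the two carbon-nitrogen bonds go, N8-N6 rises to a triple bond and the pair leaves as dinitrogen. In the carbon ring, C1-C3 and C4-C2 each rise to a double bond, while C2-C3 drops to a single bond. The new carbon product is a cyclohexadiene, in which C1 and C4 each now bear a hydrogen and a double bond to carbon.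

For this reaction's class there is a card (a summary in numbers, counted over reactions of one class), made from 30 reactions that we computed ourselves; as drawn, each is a retro-Diels-Alder loss of dinitrogen from the bridged adduct of an azine and an alkene or allene; they all start from the adduct of 3-methyl-1,2,4,5-tetrazine, pyridazine or a 1,2,4-triazine, and a monosubstituted alkene, an (E)-1,2-disubstituted alkene, a 1,1-disubstituted alkene or a cyclopropene; in all they have 13 to 15 non-hydrogen atoms. Energies are electronic energies at ωB97M-V/def2-TZVP//B3LYP-D3(BJ)/def2-SVP in the gas phase; a barrier counts from the minimum at the reactant end of the path. 10.2 kcal/mol is the card's median barrier, and 9.3 kcal/mol to 12.6 kcal/mol holds eight of ten of its barriers. On its own members, one left out at a time, the card's estimate errs by 1.1 kcal/mol on the mean and stays within two kcal/mol for 83% of them. The card's estimate for this reaction, made without it, comes to 10.2 kcal/mol. This reaction's barrier from the calculation itself is 9.8 kcal/mol. That lies inside the span of the card's middle eight tenths. The estimate came out 0.4 kcal/mol too high, a miss smaller than the card's mean error of 1.1 kcal/mol. The two breaking bonds go by length on the card: the shorter of each reaction with the shorter ones, the longer with the longer; at the saddle point, for the shorter breaking bond (C1-N8 here) the card's middle eight tenths run from 1.77 Å to 1.81 Å, the card's estimate is 1.80 Å, the calculated length 1.81 Å; for the longer breaking bond (N6-C4 here) the card's middle eight tenths run from 1.83 Å to 1.88 Å, the card's estimate is 1.84 Å, the calculated length 1.83 Å.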